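How high is the barrier when this one molecule splits in two, `C[CH2:7][N:9](N)[CH:3]=O>>C/[CH:7]=[N:9]\N.O=[CH2:3]`, and what margin do I keep for a further step of the same class?

Start with the groups on the reacting atoms as drawn. N9 is the centre of the reactant: it carries a formyl group through C3, an ethyl group through C7, and an amino group. C3 bears the carbonyl oxygen and one hydrogen, and C7 bears a methyl group and two hydrogens, one of which is H7. A class here gathers steps in which the same bonds change; in this step a carbon-hydrogen bond forms, a carbon-hydrogen bond breaks, a carbon-nitrogen bond breaks and a carbon-nitrogen single bond becomes a double bond; its fellow members are steps that start from one molecule, from two public data sets, recomputed here. Membership goes by the changing bonds and by which of them share an atom, not by what else the molecule bears; the largest member has 10 non-hydrogen atoms.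

Now the step itself. The reactant is a formamide whose nitrogen also bears an amino group, and it gives two product molecules. C7-H7 breaks and C3-H7 forms, between the methylene carbon of the ethyl group and the formyl carbon. N9-C3 breaks, which parts the formyl carbon from the nitrogen. C7-N9 rises to a double bond. At the saddle point the reacting atoms C3, H7, C7 and N9 form a ring of four atoms. One product is formaldehyde, in which C3 now bears two hydrogens and the oxygen. The other is the hydrazone of acetaldehyde, in which C7 bears the methyl group, one hydrogen and the new double bond to N9, and N9 bears the amino group.

In this class one molecule passes through the saddle point; level, geometries and harmonic frequencies: B3LYP-D3(BJ)/def2-SVP; an ideal gas, 298.15 K, 1 atm; barriers count from the minimum at the reactant end of the path. The Gibbs free energy of activation is the electronic barrier plus the changes in zero-point energy and thermal enthalpy, plus the entropy term, which is minus the temperature times the change in entropy. This step's barrier is 83.6 kcal/mol in electronic energy and 81.2 kcal/mol in free energy: a correction of -2.4 kcal/mol. -3.5 kcal/mol is the median correction over 83 of the class's steps, and -5.1 kcal/mol to -2.4 kcal/mol holds four in five of them; the step told here lies at the upper end of that range. The rule to carry over: electronic barrier less 3.5 kcal/mol gives the barrier in free energy, within 1.6 kcal/mol for at least four in five counted steps. Here: 83.6 kcal/mol less 3.5 kcal/mol leaves 80.1 kcal/mol, against 81.2 kcal/mol computed: 1.1 kcal/mol apart, inside the margin.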